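At the reactant end of the path two separate molecules lie side by side, the azide `C=CC[N:6]=[N+:3]=[N-:2]` and the acrylamide `NC(=O)[CH:1]=[CH2:4]`. In the azide, N6 carries the allyl group and is joined to the central N3, which bears the formal positive charge; N3 in turn is joined to the terminal N2, which bears the formal negative charge. In the acrylamide, C1 carries the carboxamide group and C4 is the unsubstituted methylene end of the double bond. The product is `C=CC[N:6]1[N:3]=[N:2][C@@H:1](C(N)=O)[CH2:4]1`, in which a ring of five atoms holds N6, N3, N2, C1 and C4.

Comparison of the drawn structures fixes what has to happen. N6-C4 forms and N2-C1 forms. C4-C1 drops to a single bond, and N6-N3 drops to a single bond. The allyl double bond and the carboxamide group appear unchanged on both sides of the equation. At the transition state the reacting atoms form a ring of five atoms, and the carboxamide carbonyl group is s-cis to the reacting C4-C1 double bond.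

The drawing leaves several things open. Where along the path does the transition state lie? How high is it? Do the bond changes come in a single sweep or in separate episodes? And how far has each of the two new bonds come at a given point of the path?

Two conventions are needed to follow the path. On the energies, barriers are counted from the complex of the two partners; unless something else is named they are given in electronic energy, in the gas phase, at B3LYP-D3(BJ)/def2-SVP. On the bonds, bond orders are Wiberg bond orders in the IAO basis.

The place to look on the way up is the pair of gaps between the azide termini and the alkene carbons. In the calculation, at 27% of the stretch of the path in which the bonds change the electronic energy at B3LYP-D3(BJ)/def2-SVP in the gas phase is 11.3 kcal/mol above the complex of the two partners, with N6-C4 at 2.24 Å (bond order 0.19), N2-C1 at 2.46 Å (0.13).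

The next thing to look for is the top of the profile. According to the computed path, the transition state comes at 44% of the stretch of the path in which the bonds change. There, at 44% of the stretch of the path in which the bonds change the electronic energy at B3LYP-D3(BJ)/def2-SVP in the gas phase is 13.9 kcal/mol above the complex of the two partners, with N6-C4 at 2.05 Å (bond order 0.38), N2-C1 at 2.26 Å (0.30). On the character of this saddle point, judged by how far the bond changes have come, the transition state is early.

Beyond the top the same two distances remain the quantities to watch, now with the energy past its maximum. On this side of the saddle point, at 50% of the stretch of the path in which the bonds change the electronic energy at B3LYP-D3(BJ)/def2-SVP in the gas phase is 13.5 kcal/mol above the complex of the two partners, with N6-C4 at 1.99 Å (bond order 0.47), N2-C1 at 2.19 Å (0.38).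

The progress of each new bond can also be located individually. For the bond at the methylene end, N6-C4 is half changed at 52% of the stretch of the path in which the bonds change. For the bond at the carbon bearing the carboxamide group, N2-C1 is half changed at 59% of that stretch. As to the question of episodes, along the path the bonds change in one stage.

What remains is the height of the climb. The path itself yields a barrier of 13.9 kcal/mol in electronic energy above the complex of the two partners at B3LYP-D3(BJ)/def2-SVP in the gas phase. A single-point evaluation on the same geometries returns a barrier of 18.4 kcal/mol in electronic energy above the complex of the two partners at ωB97M-V/def2-TZVP//B3LYP-D3(BJ)/def2-SVP in the gas phase.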